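Which bonds change in the ring of reacting atoms of `N#C[C:4]#[N+:3][O-:1].CC[C:7]#[C:6]C(=O)OC>>CC[c:7]1[c:4](C#N)[n:3][o:1][c:6]1C(=O)OC`, and what does each reacting atom bear?

The step drawn here, read from left to right, is a 1,3-dipolar cycloaddition of a nitrile oxide to an alkyne.

At the saddle point the reacting atoms O1, N3, C4, C7 and C6 form a ring of five atoms, and every bond that changes lies in this ring. Three of these atoms come from the nitrile oxide `N#C[C:4]#[N+:3][O-:1]`. In that molecule C4 is triple-bonded to N3, and N3 is singly bonded to O1; N3 carries the formal positive charge and O1 the formal negative charge. C4 bears one substituent, the cyano group, which stands outside the reacting atoms.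

The other two atoms come from the alkyne `CC[C:7]#[C:6]C(=O)OC`, where C7 and C6 are the two carbons of the triple bond. C7 bears an ethyl group. C6 bears a methyl ester group, joined through its carbonyl carbon.

Two bonds form between the molecules. C4-C7 joins the nitrile oxide carbon to the alkyne carbon with the ethyl group, and O1-C6 joins the oxygen to the alkyne carbon with the ester group. C4-N3 drops from a triple to a double bond, and C7-C6 drops from a triple to a double bond, with the product ring written in localised bonds. N3 and O1 are drawn with a single bond on both sides of the arrow.

What is new in the product `CC[c:7]1[c:4](C#N)[n:3][o:1][c:6]1C(=O)OC` is an isoxazole ring that carries no formal charges, with the cyano group on C4, the ethyl group on C7 and the ester group on C6.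

Counted from the separated molecules; in this class two molecules meet at the saddle point; all at B3LYP-D3(BJ)/def2-SVP in the gas phase, the geometries and harmonic frequencies too. Vibrations keep half a quantum each even at absolute zero: the zero-point energy; its change on the way to the saddle point goes into the barrier. The barrier goes from 11.3 kcal/mol in electronic energy to 11.2 kcal/mol with zero-point energy: by -0.1 kcal/mol. Four in five of 118 counted reactions of the class show a correction from +0.3 kcal/mol to +1.0 kcal/mol, median +0.6 kcal/mol. For a further reaction of the class: its electronic barrier plus 0.6 kcal/mol, margin 0.4 kcal/mol: enough in at least four of five counted reactions. 11.3 kcal/mol plus 0.6 kcal/mol makes 11.9 kcal/mol; computed: 11.2 kcal/mol; the gap, 0.7 kcal/mol, lies outside the margin.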